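`COC(=O)[C@]1(Br)C[C@H:9]2[CH:1]=[CH:8][C@@H:7]1[C:3](=O)[O:6]2`

C7 carries a hydrogen, the lactone carbonyl carbon C3 and a ring neighbour that holds both a bromine and a methyl ester, while C9, the other bridgehead, carries a hydrogen, the lactone oxygen O6 and a methylene group: `COC(=O)[C@]1(Br)C[C@H:9]2[CH:1]=[CH:8][C@@H:7]1[C:3](=O)[O:6]2>>O=[C:3]=[O:6].COC(=O)[C@]1(Br)C[CH:9]=[CH:1][CH:8]=[CH:7]1`.

The step drawn here, read from left to right, is a retro-Diels-Alder loss of carbon dioxide from the bicyclic adduct of a 2-pyrone and an alkene.

In the reactant, `COC(=O)[C@]1(Br)C[C@H:9]2[CH:1]=[CH:8][C@@H:7]1[C:3](=O)[O:6]2`, three bridges of two atoms each join C7 and C9: the alkene carbons C1 and C8, the lactone atoms C3 and O6, and the two carbons of the saturated bridge. The product side has two molecules. One is carbon dioxide, `O=[C:3]=[O:6]`, whose two oxygens are O6 and the former carbonyl oxygen on C3. The other is `COC(=O)[C@@]1(Br)[CH:7]=[CH:8][CH:1]=[CH:9]C1`, a six-membered carbon ring with two double bonds, in which the carbon with the bromine and the ester is bonded to C7 and the methylene carbon to C9. Two bonds break: C7-C3 and C9-O6. No two atoms that were apart in the reactant become bonded. C7-C8 rises to a double bond, and C1-C9 rises to a double bond. C8-C1 drops to a single bond. O6-C3 rises to a double bond.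

The geometries come from B3LYP-D3(BJ)/def2-SVP and stay the same at both levels; the energies are electronic, in the gas phase; a reaction energy is the difference between the separate, relaxed molecules of the two sides.

This step's reaction energy is -14.4 kcal/mol at B3LYP/def2-SVP and -7.7 kcal/mol at B3LYP-D3(BJ)/def2-SVP; that is a shift of +6.7 kcal/mol.

Over 384 counted steps of this class, the median shift is +6.2 kcal/mol, with eight of ten between +5.5 kcal/mol and +7.2 kcal/mol; this step is among those counted and lies inside that span.

For a further step of this class, the class's rule gives that step's reaction energy at B3LYP-D3(BJ)/def2-SVP as the one at B3LYP/def2-SVP plus 6.2 kcal/mol; 1.0 kcal/mol is the margin (how far that span reaches from its median); it is the shift's spread that the margin measures: how near either level comes to the true value is another matter.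

Worked on this step, -14.4 kcal/mol plus 6.2 kcal/mol makes -8.2 kcal/mol; the value computed at B3LYP-D3(BJ)/def2-SVP is -7.7 kcal/mol, 0.5 kcal/mol away, inside the margin.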